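What did the forecaster think on seeing `F[C:4]([CH2:1][O:6][CH:7]=[CH2:5])=[CH2:3]` next to `F[C:4](=[CH2:1])[CH2:3][CH2:5][CH:7]=[O:6]`? The forecaster thought of a sigmatropic shift through a cyclic transition state. You can read the ring off the drawn structures yourself: C1, O6, C7, C5, C3 and C4, six atoms. O6-C1 breaks and C5-C3 forms. C7-O6 rises to a double bond, and so does C1-C4. C5-C7 drops to a single bond, and so does C4-C3. The path under study takes the ring through a boat.

How high would the barrier be? The forecaster reasoned that a chair is normally the easier arrangement, and it reasoned that the boat should cost some extra energy on top of the chair's usual requirement. The fluorine stands on C4, the middle carbon of the allyl part. The forecaster argued that a substituent away from the two termini would do little to the developing charges there, so it expected only a small effect on the barrier.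

And the geometry? The forecaster expected a somewhat dissociative saddle point, in which the carbon-oxygen bond would give way more readily than the carbon-carbon bond would close. It reasoned that the forming distance should therefore be the longer of the two, and it expected the boat to stretch that distance a little further because the termini would be aligned less well. The forecaster judged that the bond changes would be roughly midway, so it expected a central transition state.

Now to what the calculation gives, geometry to begin with. The saddle point shows 2.39 Å for C5-C3 and 1.93 Å for O6-C1 at the transition state. For scale, the path holds an O6-C1 distance of 1.41 Å at the reactant end of the path and a C5-C3 distance of 1.54 Å at the product end of the path.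

How far along are the two bonds? A word on terms is needed here: by bond order is meant the Wiberg bond order in the IAO basis, by charge the IAO charge, at B3LYP-D3(BJ)/def2-SVP. The calculation gives an O6-C1 bond order of 0.43 at the transition state and a C5-C3 bond order of 0.30. In terms of progress, O6-C1 has made 55% of its change in bond order, and C5-C3 has made 30% of its change in bond order. On average the two forming and breaking bonds stand at 43% of their change in bond order. As for the shape of the path, the path runs in one stage.

Then the energy, and you need the convention before the number: energies are given in electronic energy at ωB97M-V/def2-TZVP//B3LYP-D3(BJ)/def2-SVP in the gas phase, unless something else is named, and a barrier is counted from the reactant at its lowest located minimum. The calculation gives a barrier of 38.1 kcal/mol in electronic energy above the reactant at its lowest located minimum at ωB97M-V/def2-TZVP//B3LYP-D3(BJ)/def2-SVP in the gas phase. For the whole step it gives a reaction energy of -19.6 kcal/mol in electronic energy between the separate, relaxed molecules of the two sides at ωB97M-V/def2-TZVP//B3LYP-D3(BJ)/def2-SVP in the gas phase.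

Now take the guesses one at a time. On the height of the climb, the blind forecast of 36.0 kcal/mol for the barrier in electronic energy above the reactant at its lowest located minimum at ωB97M-V/def2-TZVP//B3LYP-D3(BJ)/def2-SVP in the gas phase came out 2.1 kcal/mol too low. On the new carbon-carbon contact, the blind forecast of 2.30 Å for C5-C3 at the transition state came out 0.09 Å too short, which counts as a hit. On the carbon-oxygen bond, the forecast of 1.97 Å for O6-C1 came out 0.04 Å too long, which counts as a hit. On the place of the saddle point along the path, the blind forecast that the transition state would be central holds: the transition state is central.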